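A: In `C[C:2]#[N+:7][C-:1](C#N)[CH:4]=[C:8](C)[CH3:3]>>C/[CH:2]=[N:7]/[C:1](C#N)=[CH:4]\[C:8](C)=[CH2:3]`, C3 is one of two methyl carbons on C8, and H3 sits on C3. C2 carries a methyl group of its own and is bonded to N7. C1, also bonded to N7, bears the cyano group and C4.

B: Which bonds must change between the two sides?

A: H3-C2 forms and H3-C3 breaks. C3-C8 rises to a double bond, C8-C4 drops to a single bond, and C4-C1 rises to a double bond. N7-C2 is drawn triple on the left and double on the right. The formal charges on N7 and C1 are gone on the right, where C3 is a methylene end on C8 and C2 holds the former H3 beside its methyl group.

B: What do we call this step?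

A: As drawn, from left to right, this step is a [1,6] shift of hydrogen from a methyl group, cis to the dipole on the far carbon of the vinyl group, to the nitrile carbon of a C-vinyl nitrile ylide, giving a 2-azatriene.

B: And where do the structures come from?

A: The saddle point and the minima on both sides were optimised at B3LYP-D3(BJ)/def2-SVP. Each remaining level is a single-point energy on those structures.

B: Two questions are open, then. How high is the barrier to carrying H3 from C3 to C2, and how far does that number differ from level to level?

A: Unless something else is named, an energy here is an electronic energy at B3LYP-D3(BJ)/def2-SVP in the gas phase and a barrier is counted from the reactant at its lowest located minimum. In the calculation, keeping the structures of the saddle point and of the minima on both sides as B3LYP-D3(BJ)/def2-SVP gave them, the barrier in electronic energy above the reactant at its lowest located minimum in the gas phase is 12.4 kcal/mol at B3LYP-D3(BJ)/def2-SVP, 14.1 kcal/mol at B3LYP/def2-SVP, 14.7 kcal/mol at M06-2X/6-311+G(d,p), 13.2 kcal/mol at ωB97X-D/6-311+G(d,p), 13.0 kcal/mol at ωB97X-D/def2-SVP and 13.9 kcal/mol at ωB97X-D/def2-TZVP.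

B: Now the reaction energies, in the same order of levels.

A: For this step, the calculation has a -22.9 kcal/mol reaction energy between the reactant and the product, each at its lowest located minimum, in electronic energy at B3LYP-D3(BJ)/def2-SVP in the gas phase. Next comes a -21.9 kcal/mol reaction energy between the reactant and the product, each at its lowest located minimum, in electronic energy at B3LYP/def2-SVP//B3LYP-D3(BJ)/def2-SVP in the gas phase. Then stands a -27.3 kcal/mol reaction energy between the reactant and the product, each at its lowest located minimum, in electronic energy at M06-2X/6-311+G(d,p)//B3LYP-D3(BJ)/def2-SVP in the gas phase. The step also carries a -26.5 kcal/mol reaction energy between the reactant and the product, each at its lowest located minimum, in electronic energy at ωB97X-D/6-311+G(d,p)//B3LYP-D3(BJ)/def2-SVP in the gas phase. Beside that are a -24.3 kcal/mol reaction energy between the reactant and the product, each at its lowest located minimum, in electronic energy at ωB97X-D/def2-SVP//B3LYP-D3(BJ)/def2-SVP in the gas phase and a -25.9 kcal/mol reaction energy between the reactant and the product, each at its lowest located minimum, in electronic energy at ωB97X-D/def2-TZVP//B3LYP-D3(BJ)/def2-SVP in the gas phase.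

B: Back to the barrier for H3. What is each shift against the level of the geometry?

A: Take them one at a time. In electronic energy in the gas phase, the change from B3LYP-D3(BJ)/def2-SVP to B3LYP/def2-SVP//B3LYP-D3(BJ)/def2-SVP raises the barrier, counted from the reactant at its lowest located minimum, by 1.7 kcal/mol. Next, in electronic energy in the gas phase, the change from B3LYP-D3(BJ)/def2-SVP to M06-2X/6-311+G(d,p)//B3LYP-D3(BJ)/def2-SVP raises the barrier, counted from the reactant at its lowest located minimum, by 2.3 kcal/mol.

B: And the three remaining levels?

A: In electronic energy in the gas phase, the change from B3LYP-D3(BJ)/def2-SVP to ωB97X-D/6-311+G(d,p)//B3LYP-D3(BJ)/def2-SVP moves the barrier, counted from the reactant at its lowest located minimum, by 0.8 kcal/mol: the two values count as about the same. Then, in electronic energy in the gas phase, the change from B3LYP-D3(BJ)/def2-SVP to ωB97X-D/def2-SVP//B3LYP-D3(BJ)/def2-SVP moves the barrier, counted from the reactant at its lowest located minimum, by 0.6 kcal/mol: the two values count as about the same. Finally, in electronic energy in the gas phase, the change from B3LYP-D3(BJ)/def2-SVP to ωB97X-D/def2-TZVP//B3LYP-D3(BJ)/def2-SVP raises the barrier, counted from the reactant at its lowest located minimum, by 1.5 kcal/mol.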